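What could the forecaster see, and what could it not? It saw the drawn structures, the bonds that change, the level, the medium and the question put to it. It saw no number of the calculation: no energy, no length, no bond order. The step in front of it was this: `COC(=O)[C@:2]12[C@@H](OC(C)=O)C[C@H:6]([CH:7]=[CH:5]1)[O:1][C:9]2=O>>COC(=O)[C:2]1=[CH:5][CH:7]=[CH:6]C[C@@H]1OC(C)=O.O=[C:9]=[O:1]`.

The step drawn here, read from left to right, is a retro-Diels-Alder loss of carbon dioxide from the bicyclic adduct of a 2-pyrone and an alkene.

What do the drawn structures say on their own? The reactant `COC(=O)[C@@:2]12[CH:5]=[CH:7][C@@H:6](C[C@@H]1OC(C)=O)[O:1][C:9]2=O` is a bicycle. Its six-membered carbon ring holds C2, C5, C7 and C6, and a bridge runs from C2 through C9 and O1 to C6. C2 carries the ester group, and its other ring neighbour carries an acetate group. C5 and C7 share the one double bond of the ring. Two bonds break, C2-C9 and C6-O1. C9 and O1 leave as `O=[C:9]=[O:1]`. O1-C9 rises to a double bond. The ring remains as the diene `COC(=O)[C:2]1=[CH:5][CH:7]=[CH:6]C[C@@H]1OC(C)=O`. In it C2-C5 and C7-C6 rise to double bonds, and C5-C7 drops to a single bond.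

How hard should that be? The forecaster reasoned that the main cost would be the stretching of two sigma bonds at once. It thought that the new pi system would be only partly formed at the top of the climb, and it judged that this would add to the cost. From these costs it inferred a figure for the barrier.

Which of the two bonds should stretch further? The forecaster expected C6-O1 to be the longer of the two at the saddle point. It reasoned that an oxygen leaving an allylic carbon should tolerate partial charge separation. It expected C2-C9 to stay shorter because the ester group on C2 would keep that carbon somewhat pyramidal until the double bond to C5 developed, but this view of the ester is probably mistaken, as conjugation with an ester favours a planar carbon.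

Where on the path should the saddle point lie? The forecaster judged that both breaking bonds would have to be clearly stretched there. It concluded that the transition state would be central.

What separates the two sides of the step? The level is ωB97M-V/def2-TZVP//B3LYP-D3(BJ)/def2-SVP in the gas phase and the energies are given in electronic energy, unless something else is named; a barrier is counted from the reactant at its lowest located minimum. The calculation puts the two sides at a reaction energy of -7.9 kcal/mol in electronic energy between the separate, relaxed molecules of the two sides at ωB97M-V/def2-TZVP//B3LYP-D3(BJ)/def2-SVP in the gas phase.

How high is the climb between them? The calculation gives a barrier in electronic energy above the reactant at its lowest located minimum at ωB97M-V/def2-TZVP//B3LYP-D3(BJ)/def2-SVP in the gas phase that comes to 35.7 kcal/mol. The blind forecast of 30.0 kcal/mol for the barrier in electronic energy above the reactant at its lowest located minimum at ωB97M-V/def2-TZVP//B3LYP-D3(BJ)/def2-SVP in the gas phase lies 5.7 kcal/mol under the calculated value.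

How long is the carbon-carbon bond at the top? The optimised structures have C2-C9 measuring 1.55 Å at the reactant end of the path and C2-C9 measuring 1.86 Å at the transition state. The forecast of 2.15 Å for C2-C9 is 0.29 Å longer than the calculated value.

And the carbon-oxygen bond? Here the optimised structures show C6-O1 measuring 1.45 Å at the reactant end of the path and C6-O1 measuring 2.08 Å at the transition state. The forecast of 2.30 Å for C6-O1 is 0.22 Å longer than the calculated value.

What do the bonds of the ring and of the leaving fragment look like at the saddle point? By bond order is meant the Wiberg bond order in the IAO basis, by charge the IAO charge, at B3LYP-D3(BJ)/def2-SVP. In the ring the calculation has a C2-C5 bond order of 1.23 at the transition state, a C7-C6 bond order of 1.37 and a C5-C7 bond order of 1.50. The fragment that leaves carries an O1-C9 bond order of 1.51.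

How far have the two breaking bonds come? The bond order of C6-O1 at the transition state, 0.32, is smaller than that of C2-C9, 0.52. C2-C9 has made 42% of its change in bond order at the transition state, and C6-O1 has made 65% of its change in bond order. At the transition state, C2-C9 is less advanced than C6-O1. On average the two breaking bonds stand at 54% of their change in bond order at the transition state. Along the whole route, the path has a single stage. The blind forecast that the transition state would be central holds: the transition state is central.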